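`[CH:2]#[N+:5][O-:4].CC(=O)OC[CH:6]=[C:3](C)C`

The bonds change in a ring of five atoms: C2, N5 and O4 from the small partner, C6 and C3 from the alkene. The small partner is `[CH:2]#[N+:5][O-:4]`, a chain of three heavy atoms with a formal positive charge on N5 and a formal negative charge on O4. The alkene is `CC(=O)OC[CH:6]=[C:3](C)C`. Its C6 bears one hydrogen and the methylene group that leads to the acetate ester; its C3 bears two methyl groups. The product is `CC(=O)OC[C@@H:6]1[CH:2]=[N:5][O:4][C:3]1(C)C`, a five-membered ring with the acetoxymethyl arm on one carbon and the two methyl groups on its neighbour.

Reading the drawings side by side gives the list of changes. C2-C6 forms, and O4-C3 forms, so the carbon end of the three-atom chain goes to the alkene carbon with the hydrogen, and the oxygen end goes to the carbon with the two methyl groups. C2-N5 drops to a double bond. C6-C3 drops to a single bond. The formal charges on N5 and O4 are gone in the product.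

Three things are open for a chemist who wants to follow this ring closure. How high is the barrier? Where on the path does the transition state lie? How far has each of the two new bonds come at the points along the way?

Two conventions come in here. For the energies, the level is B3LYP-D3(BJ)/def2-SVP in the gas phase and the energies are given in electronic energy, unless something else is named; a barrier is counted from the complex of the two partners. For the bonds, by bond order is meant the Wiberg bond order in the IAO basis.

The walk starts at the reactant end, and the thing to look at there is the two gaps that have to close, one at the carbon end and one at the oxygen end of the chain. In the calculation, at 1% of the stretch of the path in which the bonds change the electronic energy at B3LYP-D3(BJ)/def2-SVP in the gas phase is 13.7 kcal/mol above the complex of the two partners, with C2-C6 at 2.53 Å (bond order 0.05), O4-C3 at 2.62 Å (0.04).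

Next comes the top of the path. As for its place, the transition state comes at 28% of the stretch of the path in which the bonds change. Judged by how far the bond changes have come, the transition state is early. The same two gaps are the ones to watch there: at 28% of the stretch of the path in which the bonds change the electronic energy at B3LYP-D3(BJ)/def2-SVP in the gas phase is 21.0 kcal/mol above the complex of the two partners, with C2-C6 at 2.17 Å (bond order 0.32), O4-C3 at 2.41 Å (0.19).

The height of that point answers the question of the barrier. The path's own level has a barrier in electronic energy above the complex of the two partners at B3LYP-D3(BJ)/def2-SVP in the gas phase that comes to 21.0 kcal/mol. A single-point energy on the same geometries yields a barrier in electronic energy above the complex of the two partners at ωB97M-V/def2-TZVP//B3LYP-D3(BJ)/def2-SVP in the gas phase that comes to 22.4 kcal/mol.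

How far along is each new bond when its change is at the midpoint? For the carbon-carbon bond, C2-C6 reaches half of its change at 39% of the stretch of the path in which the bonds change. For the oxygen-carbon bond, O4-C3 reaches half of its change at 54% of that stretch. On the number of stages, the path has a single stage.

What remains is the product end, where the ring is to be checked at both of its new links. There, at 97% of the stretch of the path in which the bonds change the electronic energy at B3LYP-D3(BJ)/def2-SVP in the gas phase is 23.9 kcal/mol below the complex of the two partners, with C2-C6 at 1.53 Å (bond order 0.98), O4-C3 at 1.66 Å (0.79).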